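Groups first, straight from the drawing: `C[Si:8](C)(C)[C:4](C1CC1)=[O:6]>>C[Si:8](C)(C)[O:6][C:4]C1CC1`. The carbonyl carbon C4 has three neighbours as drawn: O6 through a double bond, a trimethylsilyl group through Si8, and a cyclopropyl ring through one ring carbon. The step drawn here, read from left to right, is a 1,2-shift of silicon from carbon to oxygen in an acylsilane.

Now the atoms one at a time. Si8 bears three methyl groups and C4, four bonds in all. O6 is terminal in the reactant, and its double bond to C4 is the only connection it has. C4 itself carries no hydrogen. The ring on C4 is three-membered and all carbon: the ring carbon joined to C4 carries one hydrogen, and the other two ring atoms are methylene carbons. The molecule is neutral, and no formal charge is drawn on either side of the arrow. One molecule goes in and one comes out, with no partner, so the two sides are isomers.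

Three bonds change, all of them among Si8, C4 and O6. The Si8-O6 bond forms. The Si8-C4 bond breaks. The C4-O6 bond drops to a single bond. The three methyl groups remain on silicon, the bond from C4 to the ring remains as drawn, and the ring keeps all three of its bonds.

The product is `C[Si:8](C)(C)[O:6][C:4]C1CC1`. What is new in it is the silicon-oxygen link: O6 now bears Si8 and C4, each through a single bond. C4 bears two bonds, to O6 and to the ring carbon: a carbene centre as drawn.

In this class one molecule passes through the saddle point; level, geometries and harmonic frequencies: B3LYP-D3(BJ)/def2-SVP, gas phase; both barriers count from the reactant at its lowest located minimum. The energy that vibrations keep at absolute zero, the zero-point energy, differs between starting point and saddle point: that difference is added. The barrier goes from 35.2 kcal/mol in electronic energy to 34.1 kcal/mol with zero-point energy: by -1.1 kcal/mol. 81 reactions counted for the class: a median correction of -0.7 kcal/mol, four in five between -1.1 kcal/mol and -0.4 kcal/mol. Among these reactions a correction of -0.7 kcal/mol brought the electronic barrier to the one with zero-point energy, within a margin of 0.4 kcal/mol, in at least four cases in five. 35.2 kcal/mol less 0.7 kcal/mol leaves 34.5 kcal/mol; computed: 34.1 kcal/mol; the gap, 0.4 kcal/mol, lies inside the margin.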